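The propanoyl member: `CCC(=O)c1cccc[c:6]1[O:8]/[C:7](C)=[N:4]/C>>CCC(=O)c1cccc[c:6]1[N:4](C)[C:7](C)=[O:8]`. The fluoro member: `C/[N:4]=[C:7](\C)[O:8][c:6]1ccccc1F>>C[N:4]([C:7](C)=[O:8])[c:6]1ccccc1F`. The two reactions drawn here belong to one class: read from left to right, each is a Chapman rearrangement.

The single change between the two structures is one substituent on the benzene ring: the propanoyl member has a propanoyl group at the position where the fluoro member has a fluorine atom. Each reactant is an aryl imidate. Its ring is bonded through C6 to O8, and O8 is bonded to C7. C7 carries a methyl group and a double bond to N4, and N4 carries a methyl group of its own.

In both reactions, C6-N4 forms and C6-O8 breaks, so the ring carbon C6 exchanges oxygen for nitrogen as its partner. O8-C7 rises to a double bond, and C7-N4 drops to a single bond. C7 stays bonded to O8, to N4 and to its methyl group.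

The varied group stands on the ring carbon next to C6, so it sits beside a reacting atom and on none itself. The propanoyl group is attached through its carbonyl carbon, and its carbonyl and ethyl parts are drawn alike on both sides of the reaction. The fluorine atom is likewise bonded to the ring on both sides.

Each product is an amide in which N4 carries its methyl group, the ring carbon C6 and the acetyl carbon C7, with C7 doubly bonded to O8. The propanoyl member's product has the propanoyl group on the ring carbon next to C6, and the fluoro member's product has fluorine there.

No structure is optimised anew in the solvent model: the geometries are the gas-phase ones; gaps of 1.0 kcal/mol or less are left uncalled; the zero of both barriers is the reactant at its lowest located minimum; electronic energy and the level B3LYP-D3(BJ)/def2-SVP apply to every barrier here. In the gas phase the calculation gives 33.7 kcal/mol for the propanoyl member and 40.7 kcal/mol for the fluoro member; the gap is 7.0 kcal/mol, and the lower barrier is the propanoyl member's. The propanoyl member comes to a barrier of 33.4 kcal/mol in a conductor-like polarizable continuum model of toluene, the fluoro member to one of 39.4 kcal/mol: the propanoyl member has the lower barrier, by 6.0 kcal/mol. Going from the gas phase to the conductor-like model of toluene, the barrier of the propanoyl member moves by -0.3 kcal/mol, that of the fluoro member by -1.3 kcal/mol; the fluoro member's barrier less the propanoyl member's makes a gap of +7.0 kcal/mol before the change and of +6.0 kcal/mol after, a move of 1.0 kcal/mol. For the 178 pairs counted in this class, which 132 reactions make up, the sizes of the moves have these medians: 1.1 kcal/mol for a barrier, 0.4 kcal/mol for a gap; for eight of ten gaps the move is 0.8 kcal/mol or less; the order that is called in the gas phase, in 99 pairs, stands in the conductor-like model of toluene in 85, is turned round in none and is too close to call in 14; this pair is one of those counted. When a further pair of the class is taken up, take the gap in the gas phase as the estimate of the gap in the conductor-like model of toluene, usually to within 0.8 kcal/mol; against a gap's 0.4 kcal/mol, a barrier's own median move is 1.1 kcal/mol: twice as much or more; how true the continuum model is lies outside these numbers. With 1.0 kcal/mol, the move of this pair's gap lies beyond the allowance of 0.8 kcal/mol; the propanoyl member has the lower barrier in the gas phase and in the conductor-like model of toluene alike: the order holds.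

How often such an estimate holds was counted on some computed cases of the class; for further cases it may hold less often.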